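`C[Si:1](C)(C)[N:7]1CCC[C:3]1=[O:5]`

Start with what you can read off the drawing. The ring has five members, four carbons and one nitrogen. On the left, N7 sits in that ring and also carries Si1, and Si1 carries three methyl groups. Beside N7 in the ring stands C3, and C3 holds O5 by a double bond. Here is the step as drawn: `C[Si:1](C)(C)[N:7]1CCC[C:3]1=[O:5]>>C[Si:1](C)(C)[O:5][C:3]1=[N:7]CCC1`. Now compare the two sides. On the right, Si1 with its three methyl groups sits on O5, while N7 has lost its silicon and is joined to C3 by a double bond. The three methylene carbons of the ring stay as they were. As drawn, from left to right, this step is a 1,3-shift of a silyl group from nitrogen to oxygen.

Which bonds have to change? Si1-O5 forms and Si1-N7 breaks. N7-C3 rises to a double bond, and C3-O5 drops to a single bond. That gives you four bonds to watch, all among the same four atoms: Si1, N7, C3 and O5.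

What can you reason out from the structures alone? A forecaster tried just that. The forecaster pictured silicon bonded to nitrogen and oxygen at once in the transition state. It reasoned that silicon would tolerate the extra coordination. It expected oxygen and nitrogen to be good partners for silicon. The forecaster expected a price for the amide delocalisation lost as nitrogen departs. It also thought that the three methyl groups would have to swing past the ring. From that balance the forecaster guessed a figure for the barrier. The forecaster inferred that neither bond to silicon would clearly change ahead of the other. It expected the transition state to stand about midway, with silicon roughly equidistant from nitrogen and oxygen. It guessed that the path would run as a single smooth stage with no intermediate.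

Now you can open the calculation. Unless something else is named, an energy here is an electronic energy at B3LYP-D3(BJ)/def2-SVP in the gas phase, and a barrier is counted from the minimum at the reactant end of the path. By bond order is meant the Wiberg bond order in the IAO basis.

What do you look at on the climb? Take the gap between Si1 and O5 and the gap between Si1 and N7, each with its bond order. In the calculation, at 26% of the stretch of the path in which the bonds change the electronic energy at B3LYP-D3(BJ)/def2-SVP in the gas phase is 23.1 kcal/mol above the minimum at the reactant end of the path, with Si1-O5 at 2.28 Å (bond order 0.20), Si1-N7 at 1.94 Å (0.61).

How high does the path go? The climb comes out as a barrier in electronic energy above the minimum at the reactant end of the path at B3LYP-D3(BJ)/def2-SVP in the gas phase that comes to 27.6 kcal/mol. Beside it stands a barrier in electronic energy above the minimum at the reactant end of the path at ωB97M-V/def2-TZVP//B3LYP-D3(BJ)/def2-SVP in the gas phase that comes to 24.2 kcal/mol. On the height, the blind forecast of 24.0 kcal/mol for the barrier in electronic energy above the minimum at the reactant end of the path at B3LYP-D3(BJ)/def2-SVP in the gas phase lies 3.6 kcal/mol under the calculated value.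

Where on the path does the summit stand? The transition state lies at 46% of the stretch of the path in which the bonds change. And its position: the blind forecast that the transition state would be central holds: judged by how far the bond changes have come, the transition state is central.

Now take the two bonds to silicon one by one. Si1-O5 reaches half of its change at 42% of the stretch of the path in which the bonds change. Si1-N7 reaches half of its change at 50% of that stretch. As for the sequence of the two, the blind forecast that the two bonds would change together along the path has the numbers leaning against it: they put Si1-O5 ahead, though not by enough on every measure for a firm call.

How many stages does the path have? The forecast that the path would run in one stage holds: the path has a single stage.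

Now look once more at the two gaps and their bond orders. Beyond the summit, at 74% of the stretch of the path in which the bonds change the electronic energy at B3LYP-D3(BJ)/def2-SVP in the gas phase is 21.2 kcal/mol above the minimum at the reactant end of the path, with Si1-O5 at 1.83 Å (bond order 0.59), Si1-N7 at 2.39 Å (0.18).

The point at 74% of that stretch is not the path's end: its energy stands 14.0 kcal/mol above the minimum at the product end of the path. The calculation gives a 7.2 kcal/mol reaction energy in electronic energy between the minima at the two ends of the path at B3LYP-D3(BJ)/def2-SVP in the gas phase.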